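Let us put both pairs on the board and read them before anything else. The aldehyde is the same in each, `[O:6]=[CH:2]C1CC1`: a cyclopropyl ring on C2, with O6 double-bonded to C2. The diene is `[CH2:1]=[CH:5][C:7](=[CH2:4])C=O` in the formyl member and `[CH2:1]=[CH:5][C:7](=[CH2:4])C` in the methyl member. Its carbon chain runs C1, C5, C7, C4, and the varied group hangs on C7. That is an internal carbon of the diene, and C7 itself forms no new bond. Two bonds must form, C1-C2 and C4-O6. C4 is one bond from C7, while C1 is two bonds from it. A ring of six atoms closes, to give `O=C[C:7]1=[CH:5][CH2:1][C@H:2](C2CC2)[O:6][CH2:4]1` or `C[C:7]1=[CH:5][CH2:1][C@H:2](C2CC2)[O:6][CH2:4]1`. In these drawn products C5-C7 is the double bond, and C1-C5, C4-C7 and C2-O6 are single bonds.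

What might the group on C7 do? The forecaster reasoned that electron donation from the diene into the carbon-oxygen double bond would carry the reaction. It expected the methyl group to make C1 a somewhat better nucleophile toward C2. It expected the formyl group to draw electron density out of the whole diene and to hinder the attack at C2. The forecaster judged that any pull of O6 toward C4 would fail to make up for that loss. The forecaster concluded that the methyl member should have the lower barrier by a clear margin.

Unless something else is named, an energy here is an electronic energy at ωB97M-V/def2-TZVP on geometries from B3LYP-D3(BJ)/def2-SVP in the gas phase, and a barrier is counted from the separated molecules. On the ordering of the pair: the blind forecast that the methyl member would have the lower barrier does not hold: the barrier in electronic energy above the separated molecules at ωB97M-V/def2-TZVP//B3LYP-D3(BJ)/def2-SVP in the gas phase for the formyl member, 24.1 kcal/mol, is lower than that for the methyl member, 30.6 kcal/mol. The blind forecast of 4.0 kcal/mol for the gap by which the methyl member would lie below the other, both barriers taken in electronic energy above the separated molecules at ωB97M-V/def2-TZVP//B3LYP-D3(BJ)/def2-SVP in the gas phase, came out 10.5 kcal/mol too large. Across the two members, the barrier in electronic energy above the separated molecules at ωB97M-V/def2-TZVP//B3LYP-D3(BJ)/def2-SVP in the gas phase of the formyl member lies 6.5 kcal/mol below that of the methyl member.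

Now we look inside each transition state, one bond at a time. The bond orders are of Wiberg's kind, in the IAO basis, at B3LYP-D3(BJ)/def2-SVP. The varied group sits on C7, and C7 is bonded to C4. The bond to ask about next is C4-O6. There, the share of its change in bond order that C4-O6 has made at the transition state of the methyl member, 38%, is smaller than that at the transition state of the formyl member, 45%. Then we walk to the other end of the diene, where C1 meets C2. Here the share of its change in bond order that C1-C2 has made at the transition state of the formyl member, 41%, is smaller than that at the transition state of the methyl member, 47%. Within the formyl member alone, at the transition state of the formyl member, C4-O6 and C1-C2 are about equally far along.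

What of the two forming bonds as a pair? The mean share of their change in bond order that the two forming bonds have made at the transition state of the methyl member, 42%, and that at the transition state of the formyl member, 43%, are about the same. How evenly do they move? The synchronicity at the transition state of the methyl member, 0.89, is smaller than that at the transition state of the formyl member, 0.95. And where does the saddle point stand on the path from reactants to product? The transition state is central in both members.

Now to the end of the step, with the two products on the board. The reaction energy in electronic energy between the separate, relaxed molecules of the two sides at ωB97M-V/def2-TZVP//B3LYP-D3(BJ)/def2-SVP in the gas phase for the formyl member, -28.3 kcal/mol, is lower than that for the methyl member, -24.7 kcal/mol. And the two barriers from the geometry calculation itself? The barrier in electronic energy above the separated molecules at B3LYP-D3(BJ)/def2-SVP in the gas phase for the methyl member, 25.4 kcal/mol, is higher than that for the formyl member, 19.5 kcal/mol.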